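The forecaster's first thought, on seeing the drawing, would be that a hydroxyl hydrogen has to reach a carbon two bonds away. Let us put the drawing on the board ourselves and read it: the reactant is `C1N2C[C@@H:1]2[C@@H:2]1[OH:4]`, the product `C(N1C[CH2:1]1)[CH:2]=[O:4]`. C2 bears the hydroxyl group, O4 with H4 on it. C1 sits next to C2 and belongs to both small rings, the three-membered ring with the nitrogen and the four-membered ring. Between the two drawings C2-C1 breaks, O4-H4 breaks and C1-H4 forms. In the product the three-membered ring remains, the four-membered ring is open, and O4-C2 rises to a double bond, an aldehyde on the chain at nitrogen. The reacting atoms O4, C2, C1 and H4 form a ring of four atoms at the transition state.

Now the reasoning from the structures alone. The forecaster reasoned that the carbon-carbon bond would cleave toward C1, with negative character building there, while oxygen would push a lone pair into the new carbonyl group and release its hydrogen. It reasoned that a four-centred hydrogen shift is cramped and would align the breaking and forming bonds poorly, so that the intrinsic barrier should be raised. The forecaster argued that opening the small ring and making a carbonyl group should pull the barrier down again. For the geometry it expected the oxygen-hydrogen bond to be stretched but not gone, and it expected the carbon-hydrogen bond to be long still. The forecaster judged the transition state to be central, since it thought the carbon-carbon bond would have to be largely broken before the hydrogen transfer could complete.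

We turn to the geometry that the calculation gives. In the reactant we find a C2-C1 distance of 1.53 Å in the reactant as the data set optimised it and an O4-H4 distance of 0.98 Å. The saddle point shows lengths of 1.86 Å for C2-C1 and 1.32 Å for O4-H4 and 1.40 Å for C1-H4 at the transition state. For the new bond to hydrogen the calculation gives a C1-H4 distance of 1.09 Å in the product as the data set optimised it.

Lengths are one view of these three bonds; the electron count in them is another, and for that we need a convention: the charges are IAO charges and the bond orders are of Wiberg's kind, in the IAO basis, at B3LYP-D3(BJ)/def2-SVP on the data set's geometries. At the saddle point the calculation gives C2-C1 with a bond order of 0.52 at the transition state and O4-C2 with a bond order of 1.18. On the two bonds to the hydrogen: O4-H4 has made 64% of its change in bond order, and C1-H4 has made 34% of its change in bond order. For the carbon-carbon bond, C2-C1 has made 47% of its change in bond order. Over the whole set, the three forming and breaking bonds have made 48% of their change in bond order on average. What do the charges say about C1? The calculation gives C1 with a charge of -0.06 e in the reactant as the data set optimised it, and beside it C1 with a charge of -0.28 e at the transition state. The hydrogen itself carries its charge as follows: the calculation gives H4 with a charge of 0.33 e in the reactant as the data set optimised it and then H4 with a charge of 0.34 e at the transition state.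

How high does all this stand? A word on the convention for the energies: what follows is electronic energy with zero-point energy at B97-D3/def2-mSVP in the gas phase wherever nothing else is named, with each barrier counted from the reactant as the data set optimised it. Bond orders, charges and any energy named at B3LYP-D3(BJ)/def2-SVP are ours, on the geometries of the data set of Grambow, Pattanaik and Green; the energies at B97-D3/def2-mSVP are that set's own; it checked that the motion of the imaginary mode fits the bonds that change, and it reports no path followed down from the saddle point. The data set lists this step in the opposite direction: the side told here as the reactant is the one that it lists as the product, and the barrier told here is counted from the data set's own energies of the saddle point and of that side. For the step as we have drawn it the calculation gives a 62.1 kcal/mol barrier in electronic energy with zero-point energy at B97-D3/def2-mSVP in the gas phase (above the reactant as the data set optimised it). Between the two sides it gives a reaction energy in electronic energy with zero-point energy at B97-D3/def2-mSVP in the gas phase (between the two sides as the data set optimised them) that comes to -19.8 kcal/mol. For the way back it gives an 81.9 kcal/mol reverse barrier in electronic energy with zero-point energy at B97-D3/def2-mSVP in the gas phase (above the product as the data set optimised it).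

Now we go down the list, item by item. On the barrier: the blind forecast of 40.0 kcal/mol for the barrier in electronic energy with zero-point energy at B97-D3/def2-mSVP in the gas phase (above the reactant as the data set optimised it) lies 22.1 kcal/mol under the calculated value. On the bond from oxygen to hydrogen: the blind forecast of 1.22 Å for O4-H4 at the transition state is 0.10 Å shorter than the calculated value and counts as a hit. On the bond from carbon to hydrogen: the forecast of 1.45 Å for C1-H4 is 0.05 Å longer than the calculated value and counts as a hit. On the character of the saddle point: the blind forecast that the transition state would be central holds: the saddle point is central.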